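`[CH3:8][OH:9].COC[C:2](c1ccc(C(F)(F)F)cc1)=[O:7]`

What can be said before any number? Only what the drawings show. Methanol, `[CH3:8][OH:9]`, meets a ketone, and two bonds form while two break: H8-C8 breaks and H8-C2 forms, O9-H9 breaks and H9-O7 forms. The carbon C8 ends up in `C=O`, and C2 ends up as an alcohol carbon. C2 carries a methoxymethyl group, the same in both ketones, and an aryl ring. That ring is what varies: 4-(trifluoromethyl)phenyl in `COC[C:2](=[O:7])c1ccc(C(F)(F)F)cc1`, 3-chlorophenyl in `COC[C:2](=[O:7])c1cccc(Cl)c1`. Neither the trifluoromethyl group nor the chlorine stands on a reacting atom or next to one. Each sits further off on the ring, the trifluoromethyl group para to the ring carbon bonded to C2, the chlorine meta to it.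

Can a group that far away reach the barrier at all, and in which direction? The forecaster reasoned that the electrophilicity of C2 would govern the barrier. It expected negative charge to gather on C2 and O7 as H8 arrived. A ring that pulled electron density away from C2 should lower the barrier. The forecaster judged both groups to be withdrawing. It thought the meta chlorine would act by induction alone. It reasoned that the para trifluoromethyl group would add conjugation through the ring to a stronger induction. The forecaster expected the 4-(trifluoromethyl)phenyl member to have the lower barrier. It expected a gap between the two barriers from an effect passed through the ring.

What follows is electronic energy at ωB97M-V/def2-TZVP on geometries from B3LYP-D3(BJ)/def2-SVP in the gas phase wherever nothing else is named, with each barrier counted from the separated molecules. The blind forecast that the 4-(trifluoromethyl)phenyl member would have the lower barrier does not hold: the barrier in electronic energy above the separated molecules at ωB97M-V/def2-TZVP//B3LYP-D3(BJ)/def2-SVP in the gas phase for the 4-(trifluoromethyl)phenyl member, 32.2 kcal/mol, is higher than that for the 3-chlorophenyl member, 30.8 kcal/mol. As for the size, the blind forecast of 1.5 kcal/mol for the gap by which the 4-(trifluoromethyl)phenyl member would lie below the other, both barriers taken in electronic energy above the separated molecules at ωB97M-V/def2-TZVP//B3LYP-D3(BJ)/def2-SVP in the gas phase, came out 2.9 kcal/mol too large. Member against member, the barrier in electronic energy above the separated molecules at ωB97M-V/def2-TZVP//B3LYP-D3(BJ)/def2-SVP in the gas phase of the 3-chlorophenyl member lies 1.4 kcal/mol below that of the 4-(trifluoromethyl)phenyl member.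

What do the two saddle points look like? Charges are IAO charges and bond orders are Wiberg bond orders in the IAO basis, at B3LYP-D3(BJ)/def2-SVP. The varied group hangs on the ring at C2. The atom to ask about next is H8, between C8 and C2. Here at the transition state of the 4-(trifluoromethyl)phenyl member, H8-C8 and H8-C2 are about equally far along, and H8-C8 and H8-C2 are about equally far along at the transition state of the 3-chlorophenyl member. And H9, between O9 and O7? In the calculation, at the transition state of the 4-(trifluoromethyl)phenyl member, H9-O7 and O9-H9 are about equally far along, and H9-O7 and O9-H9 are about equally far along at the transition state of the 3-chlorophenyl member. Where on the path do these structures stand? The transition state is central in both members. What about the remaining measures at the saddle point? The two members are about the same in the mean share of their change in bond order that the four forming and breaking bonds have made, the charge on H8, the charge on C8, the charge on O9, the charge on H9, the charge on C2, the charge on O7 and the synchronicity, all at the transition state.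

Where does the step end? The reaction energy in electronic energy between the separate, relaxed molecules of the two sides at ωB97M-V/def2-TZVP//B3LYP-D3(BJ)/def2-SVP in the gas phase for the 4-(trifluoromethyl)phenyl member, 5.9 kcal/mol, and that for the 3-chlorophenyl member, 5.0 kcal/mol, are about the same.

One check remains on the barriers themselves. The barrier in electronic energy above the separated molecules at B3LYP-D3(BJ)/def2-SVP in the gas phase for the 3-chlorophenyl member, 22.1 kcal/mol, is lower than that for the 4-(trifluoromethyl)phenyl member, 23.6 kcal/mol.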